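Take the molecule as drawn: `Cc1nc[n:7]c(C)c1C(=O)N1C[C@H]2CN(CCC3(c4ccccc4)[CH2:3][N:2]([C:8]([C:5](C)(C)C[OH:1])=[O:6])[CH2:4]3)C[C@H]2C1`. Start at the dimethylpyrimidine end, where N7 sits in the ring, and follow the carbonyl on that ring into a fused pair of pyrrolidine rings. From the far nitrogen of that pair, a short chain of methylene groups runs to an azetidine carbon that also carries a phenyl ring. Across the azetidine, N2 is bonded to C3, C4 and the carbonyl carbon C8. That carbon holds O6 and the quaternary carbon C5, which bears a pair of methyl groups and a hydroxymethyl arm ending in H1. What happens here is a turn around the bond from carbon to nitrogen in a tertiary amide. The bond that turns is C8-N2, and all the numbers here come from one calculation. The origin of both energies and geometries is OrbMol v2, a neural network potential.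

The forecaster noted that C3 and C4 were equivalent methylenes on a nearly symmetric azetidine, so the turn only swapped which one sat beside O6 and the local energy change had to be about nil. Any difference had to come from the remote bicyclic part, which the forecaster mistook for chiral though it is meso, and the folding of the long chain, perhaps with the hydroxyl reaching toward N7 or O6, and as the start was a chosen minimum, likely the better folded one, the forecaster expected the end to sit a little above it. The barrier was judged well below that of an ordinary tertiary amide. The quaternary carbon C5 crowded the ring methylene beside it, which raised the ground state, and the azetidine nitrogen resisted full conjugation, which weakened resonance. The gas phase offered no polar help to the ground form either. At the saddle, the forecaster pictured H1 swinging toward the freed lone pair on N2 and helping the top of the climb, at the cost of any contact with O6. The forecaster also reasoned that lost conjugation and a puckering N2 had to stretch the axis at the saddle.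

Barriers start from the starting form, as gas-phase electronic energy. The path starts with a climb of 13.6 kcal/mol to the saddle point. The path was traced from a single initial conformer. For the barrier the forecast stood at 12.0 kcal/mol, 1.6 kcal/mol too low. The end lies 1.9 kcal/mol below the start, leaving a barrier of 15.5 kcal/mol for the way back. For end minus start the guess came to 0.4 kcal/mol, 2.3 kcal/mol too high.

Now look at the atoms around C8. C4 and C3 trade places: C4 is on the side of O6 at the outset, C3 at the finish. The torsion O6-C8-N2-C4 is about -10° at the outset, 50° at the top and about -155° at the finish, and at the outset the dihedral angle O6-C8-N2-C3 is about -140°, at the top -52°, at the finish about -15°. At the top both groups on N2 lean toward O6, one on each face of the carbonyl plane. At the outset C8-N2 is 1.36 Å, at the top 1.44 Å, at the finish 1.36 Å. For the axis at the saddle point the guess was 1.45 Å, 0.01 Å too long. The angle sum at N2 reads about 320° at the top, against 347° at the outset and 351° at the finish. Just one of the two ways over the top was calculated. C8-O6 goes from 1.22 Å through 1.21 Å at the top to 1.22 Å, and C8-C5 passes from 1.53 Å through 1.51 Å at the top to 1.53 Å. The group joined through C8-C5 turns as well. H1···N7 passes from 6.3 Å through 4.8 Å at the top to 2.0 Å. The potential aims to copy ωB97M-V/def2-TZVPD.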